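The groups at the reacting atoms can be read straight from the reaction as drawn: `CC[C:5](C)=[N+:1]=[N-:8].O=C(C(F)(F)F)[CH:9]=[CH2:6]>>CC[C@@:5]1(C)[N:1]=[N:8][CH2:6][C@@H:9]1C(=O)C(F)(F)F`. The step drawn here, read from left to right, is a 1,3-dipolar cycloaddition of a diazo compound to an alkene.

The diazo compound carries two alkyl groups on its carbon: C5 bears one methyl group and one ethyl group, and it has no hydrogen. From C5 the chain runs to N1, which carries the formal positive charge, and on to the terminal N8, which carries the formal negative charge. The alkene has two unlike ends. C9 has one hydrogen and carries a ketone carbonyl group, whose other substituent is a trifluoromethyl group. C6 is a methylene end with two hydrogens and no other substituent.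

Two bonds form, each joining an atom of the diazo compound to an atom of the alkene. C5-C9 forms between the diazo carbon and the substituted alkene carbon. N8-C6 forms between the terminal nitrogen and the methylene end. C5-N1 drops to a single bond, and C9-C6 drops to a single bond. N1-N8 is drawn as a double bond on both sides of the arrow.

The product is a five-membered ring of C5, N1, N8, C6 and C9, and it carries no formal charges. C5 now bears its methyl and ethyl groups along with N1 and C9, and C9 bears its hydrogen and the trifluoromethyl ketone group along with C5 and C6. Both C5 and C9 are stereocentres, each drawn with a defined configuration.

Geometries from B3LYP-D3(BJ)/def2-SVP; on them electronic energies in the gas phase, barriers from the complex of the two partners. At B3LYP-D3(BJ)/def2-SVP the saddle point lies 1.8 kcal/mol below the separated molecules and above the complex to which they first bind, 11.0 kcal/mol below them: the barriers here count from that complex. The depth of the complex is no sharp number here: in a double-zeta basis close partners borrow each other's basis functions, and that lowers both the complex and the transition state by a few kcal/mol against the separated molecules. This step's barrier reads 9.2 kcal/mol at B3LYP-D3(BJ)/def2-SVP and 9.7 kcal/mol at B3LYP-D3(BJ)/def2-TZVP, a move by +0.5 kcal/mol. The 674 steps of its class computed alike show +1.0 kcal/mol in the median for that change, eight of ten between +0.4 kcal/mol and +1.7 kcal/mol: this step lies inside that span. What to allow for on a next step of this class computed alike: 0.7 kcal/mol around the barrier at B3LYP-D3(BJ)/def2-SVP with the class's median added, as in eight of ten or more of these steps. This step's own sum, 10.2 kcal/mol, misses its barrier at B3LYP-D3(BJ)/def2-TZVP by 0.5 kcal/mol: within the allowance; without the median added the miss is 0.5 kcal/mol; this step is one of the 674 steps counted.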